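The drawn reaction is `Cc1cc(NC(=O)c2cc([N+](=O)[O-])ccc2Cl)cc(-c2nc3ccccc3s2)[c:8]1[O-:2].[CH3:1][Br:6]>>Cc1cc(NC(=O)c2cc([N+](=O)[O-])ccc2Cl)cc(-c2nc3ccccc3s2)[c:8]1[O:2][CH3:1].[Br-:6]`. O2 bears the negative charge and sits on the ring carbon C8. The two ring carbons next to C8 carry a methyl group and a benzothiazolyl group, and the ring position para to C8 carries the amide nitrogen with its nitroaryl group. C1 carries three hydrogens and Br6. Between the two sides, O2-C1 forms and C1-Br6 breaks.

Read left to right, the step is a displacement of halide from an alkyl halide by an aryloxide.

How high does the saddle point between these two sides stand? Does one number answer that, or does the answer shift with the kind of energy and with the zero of the count?

All is gas phase and electronic energy, with the separated molecules as the zero, unless said otherwise. The neural network potential OrbMol v2 gave energies and geometries alike. The step carries a 9.2 kcal/mol barrier, in electronic energy, above the separated molecules. Only one starting conformer was followed.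

What becomes of this height when the bare electronic energy gives way to free energy? The free energy here treats its low modes after Grimme: the entropy of each vibration lies between that of a harmonic oscillator and that of a free rotor, the softer the vibration the closer to the rotor, while zero-point energy and enthalpy stay harmonic. On that footing the step carries a 21.5 kcal/mol barrier, in free energy (298 K, 1 atm, low modes after Grimme), above the separated molecules. Put as a shift, the barrier, counted from the separated molecules, rises by 12.3 kcal/mol when free energy takes the place of electronic energy. Most of that rise is the price of joining two freely moving molecules into one.

From where is the count made? Two partners offer two zeros: the molecules apart, and the pair of them as one minimum. Back in electronic energy, the step carries a 17.9 kcal/mol barrier, in electronic energy, above the complex of the two partners. The distance between the two zeros can be stated directly: counted from the complex of the two partners the barrier in electronic energy is 8.7 kcal/mol higher than counted from the separated molecules. In free energy, the same saddle point carries a 19.3 kcal/mol barrier, in free energy, above the complex of the two partners. The potential was trained to reproduce ωB97M-V/def2-TZVPD.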